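What the forecaster could see was the pair of drawn structures, the bonds marked as changing, and the method to be applied; what it could not see was any computed length, bond order or energy. The reaction is `C[C:1](=[CH2:5])[CH:2]=[O:8].C1C[CH:3]=[CH:6]O1>>C[C:1]1=[CH:2][O:8][C@H:6]2OCC[C@H:3]2[CH2:5]1`, and partner A is `[CH2:5]=[C:1](C)[CH:2]=[O:8]`, which bears C1, C2, C5 and O8, and partner B is `[CH:3]1=[CH:6]OCC1`, which bears C3 and C6. Read off the drawings alone, two new bonds appear, C5-C3 forms and O8-C6 forms, and a new six-membered ring containing one oxygen is fused onto the five-membered ether ring of partner B. The reacting atoms C1, C2, C3, C5, C6 and O8 make up a ring of six atoms at the transition state, and the path treated is the endo one.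

The forecaster reasoned that the ring oxygen of the cyclic ether would push electron density onto C3. It reasoned that C5 would be the site best able to accept that density. From this the forecaster expected the carbon-carbon contact to be the tighter of the two at the saddle point, and it expected the oxygen-carbon contact to trail with a longer separation. The forecaster expected positive charge to build up on the carbon next to the ring oxygen and negative charge on the carbonyl oxygen, and it expected this to add to the unevenness. For the energy, the forecaster argued that the frontier orbital gap between the two molecules should be small, so that the climb should stay on the low side. Both forming bonds were expected to remain long, and the forecaster concluded that the transition state would be early.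

The geometry of the saddle point comes before anything else. For the carbon-carbon contact the optimised structure has C5-C3 at 1.99 Å at the transition state, against C5-C3 at 1.53 Å at the product end of the path. The blind forecast of 2.05 Å for C5-C3 at the transition state was 0.06 Å too long, which counts as a hit. The oxygen-carbon contact appears with O8-C6 at 2.40 Å, against O8-C6 at 1.43 Å at the product end of the path. On this second distance, the blind forecast of 2.60 Å for O8-C6 at the transition state was 0.20 Å too long.

How far each bond has come is a question for the bond orders; here charges are IAO charges and bond orders are Wiberg bond orders in the IAO basis, at B3LYP-D3(BJ)/def2-SVP. In these terms C5-C3 has covered 50% of the way to its product bond order at the transition state, while O8-C6 has covered 19% of the way to its product bond order. The calculation adds that on average the two forming bonds stand at 34% of their change in bond order. Regarding the position of the saddle point along the path, the blind forecast that the transition state would be early holds: the transition state is early.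

The orbital energies bear on the next question, the height of the climb. At the geometry level the gap from the HOMO of partner A to the LUMO of partner B at B3LYP-D3(BJ)/def2-SVP, 7.9 eV, is larger than the gap from the HOMO of partner B to the LUMO of partner A at B3LYP-D3(BJ)/def2-SVP, 3.9 eV. At the saddle point partner A has taken up 0.28 e of charge at the transition state.

A convention is needed for the energies: barriers are counted from the separated molecules; unless something else is named they are given in electronic energy, in the gas phase, at ωB97M-V/def2-TZVP//B3LYP-D3(BJ)/def2-SVP. The geometry level by itself yields a barrier in electronic energy above the separated molecules at B3LYP-D3(BJ)/def2-SVP in the gas phase that comes to 13.9 kcal/mol. At that same level the electronic distortion energy of partner B at B3LYP-D3(BJ)/def2-SVP in the gas phase, 8.6 kcal/mol, is smaller than that of partner A, 19.5 kcal/mol. Set against these costs is an electronic interaction energy of -14.3 kcal/mol between the two distorted partners at the transition state at B3LYP-D3(BJ)/def2-SVP in the gas phase. The overall change is described by a reaction energy in electronic energy between the separate, relaxed molecules of the two sides at ωB97M-V/def2-TZVP//B3LYP-D3(BJ)/def2-SVP in the gas phase that comes to -32.9 kcal/mol. The refined single-point treatment arrives at a barrier in electronic energy above the separated molecules at ωB97M-V/def2-TZVP//B3LYP-D3(BJ)/def2-SVP in the gas phase that comes to 21.5 kcal/mol. The blind forecast of 17.5 kcal/mol for the barrier in electronic energy above the separated molecules at ωB97M-V/def2-TZVP//B3LYP-D3(BJ)/def2-SVP in the gas phase was 4.0 kcal/mol too low.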